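How high is the barrier when rhodium takes a ring carbon from a ligand it already holds? Here is the step.

`[Rh+2:1]<-1<-2<-3<-4(<-[n:4]5[n+](c6c([n+]([O-])c5-c5[cH:5]cccc5)cccc6)[O-])(<-[c-]5(C)[c]1([c]4(C)[c]3([c]25C)C)C)[O:2]C(C)=[O:6]>>[Rh+2:1]<-1<-2<-3<-4<-5([c:5]6ccccc6-c6[n:4]1[n+](c1ccccc1[n+]6[O-])[O-])(<-[O:2]=C(C)[OH:6])<-[c]1([c]2(C)[c]5(C)[c]4([c-]31C)C)C`

The step is a metalation of an aromatic carbon by rhodium, with the proton passed to a bound carboxylate. At the start Rh1 carries pentamethylcyclopentadienyl and acetate. The third partner is N4, a nitrogen in a six-membered ring with three nitrogens, fused to a benzene ring; the other two nitrogens each carry an oxygen. The carbon beside N4 bears a phenyl ring, and C5, with H5 on it, is an ortho carbon of that phenyl. O2 sits on the metal and O6 is the free acetate oxygen. In the drawing Rh1-C5 and H5-O6 form while C5-H5 breaks. That closes a five-membered ring through Rh1, N4 and C5, and leaves acetic acid on Rh1 through O2. The ring with three nitrogens and the methyl-bearing ring on rhodium stay as drawn. The whole is a singly charged cation, computed without a counterion.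

Behind both geometries and energies stands OrbMol v2, a neural network potential. The drawing leaves several questions open. How far apart do Rh1 and C5 start? How far has H5 travelled at the saddle, and does it pass in a straight line? How do the other bonds on rhodium respond? And where does the step end in energy?

At the start C5 touches Rh1, a contact that is not drawn. In the first minimum Rh1-C5 is 2.60 Å, at the saddle point 2.23 Å, in the second minimum 2.04 Å. C5-H5 goes from 1.09 Å in the first minimum to 1.32 Å at the saddle. H5-O6 passes from 1.33 Å at the transition state to 0.98 Å in the second minimum. At the saddle point the angle C5-H5-O6 comes to 166°. The angle O2-Rh1-C5 is 100° at the transition state. In the first minimum Rh1-O2 is 2.04 Å, at the saddle point 2.09 Å, in the second minimum 2.17 Å. Rh1-N4 moves from 2.14 Å in the first minimum to 2.12 Å at the transition state and to 2.09 Å in the second minimum.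

Now for the energies. OrbMol v2 approximates ωB97M-V/def2-TZVPD, and a small network taught at this level on like steps corrected its electronic energies. The electronic energies hold no zero-point energy, while a hydrogen moves in this step. Gas-phase electronic energy is meant, measured from the starting minimum. The path crests at a saddle point 8.4 kcal/mol above the start. The path began from one initial conformer. Opening the carboxylate chelate comes before this step and is not in the barrier. The step ends 8.4 kcal/mol below its start.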